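The groups on the reacting atoms can be read off the reaction as drawn, `CC[N-:9]/[N+:7](C)=[N:8]/C.C[C:3]#[C:6]Br>>CC[N:9]1[N:7](C)[N:8](C)[C:3](C)=[C:6]1Br`: an ethyl group on N9, a methyl group on N7, a methyl group on N8, a methyl group on C3 and a bromine atom on C6. One molecule, `CC[N-:9]/[N+:7](C)=[N:8]/C`, is a chain of three nitrogen atoms, N9, N7 and N8, and it is neutral overall. N9 carries the formal negative charge and is joined to N7 by a single bond. N7, the middle atom of the chain, carries the formal positive charge and is joined to N8 by a double bond. The other molecule, `C[C:3]#[C:6]Br`, has a triple bond between C3 and C6. Each of these two carbons bears one substituent, so neither has a hydrogen atom.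

Two bonds form in the reaction: N8-C3 and N9-C6, so the two ends of the nitrogen chain span the two carbons of the triple bond. In the same step N8-N7 drops to a single bond and C3-C6 drops to a double bond. At the transition state the reacting atoms N9, N7, N8, C3 and C6 form a ring of five atoms.

The product, `CC[N:9]1[C:6](Br)=[C:3](C)[N:8](C)[N:7]1C`, is a five-membered ring of three nitrogen atoms and two carbon atoms, with a double bond between the two carbons. Its nitrogen atoms carry formal charges of zero as drawn. Every substituent stays on the atom that bore it in the reactants. The ethyl group on N9 and the bromine atom on C6 now stand on neighbouring ring atoms. The three methyl groups stand on N7, N8 and C3, a run of three consecutive ring atoms, with N7 between N9 and N8.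

36 reactions that we have computed ourselves make up a card of this reaction's class: each, as drawn, a 1,3-dipolar cycloaddition of an azimine to an alkyne, each with a path that joins its two ends; all of them pair an azimine with a disubstituted alkyne or ethyne; the same holds of this reaction, which is not one of them. A barrier counts from the separated molecules; all energies are electronic, at ωB97M-V/def2-TZVP//B3LYP-D3(BJ)/def2-SVP in the gas phase. On the card the middle eight tenths of the barriers run from 8.0 kcal/mol to 21.5 kcal/mol, around a median of 13.7 kcal/mol: that median is the estimate for this reaction. The card's test on itself: each member is left out in turn and given the median of the others; the mean absolute error is 3.5 kcal/mol, and 53% of the estimates lie within two kcal/mol. This reaction's calculated barrier is 18.1 kcal/mol. That lies inside the span of the card's middle eight tenths. The estimate is 4.4 kcal/mol too low; this miss is larger than the card's mean error, 3.5 kcal/mol. At the saddle point, N8-C3: between 2.08 Å and 2.20 Å in eight of ten of the card's reactions, 2.16 Å in their median, which is the estimate, 2.24 Å in the calculation, 0.08 Å apart; N9-C6: between 2.12 Å and 2.22 Å in eight of ten of the card's reactions, 2.19 Å in their median, which is the estimate, 2.16 Å in the calculation, 0.03 Å apart. The estimate has the two forming bonds equally long to within 0.03 Å; in the calculation N8-C3 is the longer. The saddle point is early, judged by how far the bond changes have come.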